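I start with the drawing: `O=[C:2]1[C@H:7]2[C@@H](c3ccc(C(F)(F)F)cc3)C[C@H:6]([CH:3]=[CH:4]2)[O:1]1>>O=[C:2]=[O:1].FC(F)(F)c1ccc([C@H]2C[CH:6]=[CH:3][CH:4]=[CH:7]2)cc1`. C2 is the carbonyl carbon of a cyclic ester, bonded to O1 and to C7. C6 carries O1 and is bonded to C3 and to a ring methylene. C7 carries C2 and is bonded to C4 and to the carbon bearing the trifluoromethylphenyl group. So the aryl group stands one carbon away from C7. C3 and C4 share the ring double bond.

Two bonds must break: C7-C2 and C6-O1. O1-C2 rises to a double bond. C7-C4 and C3-C6 each rise to a double bond, and C4-C3 drops to a single bond. So carbon dioxide leaves and a cyclohexadiene remains.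

As drawn, from left to right, this step is a retro-Diels-Alder loss of carbon dioxide from the bicyclic adduct of a 2-pyrone and an alkene.

How high should this step be? The forecaster reasoned that the ester oxygen would stabilise partial positive character at C6. It thought that C2 would readily take up the geometry of carbon dioxide. It expected a barrier lower than that of an all-carbon counterpart. The forecaster judged the trifluoromethylphenyl group too remote to matter much.

And the energy of the whole step? The forecaster reasoned that trading two sigma bonds for two pi bonds would normally cost energy. It expected the formation of carbon dioxide to outweigh that cost. It thought that opening the bridged bicycle would help as well.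

Now I commit to numbers. I fix the convention: what follows is electronic energy at ωB97M-V/def2-TZVP on geometries from B3LYP-D3(BJ)/def2-SVP in the gas phase wherever nothing else is named, with each barrier counted from the reactant at its lowest located minimum. The climb comes out as a barrier of 38.7 kcal/mol in electronic energy above the reactant at its lowest located minimum at ωB97M-V/def2-TZVP//B3LYP-D3(BJ)/def2-SVP in the gas phase. The blind forecast of 31.0 kcal/mol for the barrier in electronic energy above the reactant at its lowest located minimum at ωB97M-V/def2-TZVP//B3LYP-D3(BJ)/def2-SVP in the gas phase was 7.7 kcal/mol too low.

I go through the kinds of energy one at a time. With zero-point energy I have a barrier of 36.1 kcal/mol in electronic energy with zero-point energy above the reactant at its lowest located minimum at ωB97M-V/def2-TZVP//B3LYP-D3(BJ)/def2-SVP in the gas phase. Enthalpy is my next stop, and there I find a barrier of 36.5 kcal/mol in enthalpy above the reactant at its lowest located minimum at ωB97M-V/def2-TZVP//B3LYP-D3(BJ)/def2-SVP in the gas phase. For harmonic free energy I write down a barrier of 35.4 kcal/mol in free energy (harmonic, 1 atm) above the reactant at its lowest located minimum at ωB97M-V/def2-TZVP//B3LYP-D3(BJ)/def2-SVP in the gas phase.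

The treatment after Grimme gives each vibration an entropy between that of a harmonic oscillator and that of a free rotor, closer to the rotor the softer the vibration, while zero-point energy and enthalpy stay harmonic. With it I reach a barrier of 35.6 kcal/mol in free energy (low modes after Grimme, 1 atm) above the reactant at its lowest located minimum at ωB97M-V/def2-TZVP//B3LYP-D3(BJ)/def2-SVP in the gas phase.

The standard state is my last change. The harmonic route then gives a barrier of 35.4 kcal/mol in free energy (harmonic, 1 M) above the reactant at its lowest located minimum at ωB97M-V/def2-TZVP//B3LYP-D3(BJ)/def2-SVP in the gas phase. The low-mode route gives a barrier of 35.6 kcal/mol in free energy (low modes after Grimme, 1 M) above the reactant at its lowest located minimum at ωB97M-V/def2-TZVP//B3LYP-D3(BJ)/def2-SVP in the gas phase.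

Where does the step lead? I note a reaction energy of -8.8 kcal/mol in electronic energy between the minima at the two ends of the path at B3LYP-D3(BJ)/def2-SVP in the gas phase. The calculation gives a reaction energy of -5.8 kcal/mol in electronic energy between the minima at the two ends of the path at ωB97M-V/def2-TZVP//B3LYP-D3(BJ)/def2-SVP in the gas phase. I finish with a reaction energy of -2.0 kcal/mol in electronic energy between the separate, relaxed molecules of the two sides at ωB97M-V/def2-TZVP//B3LYP-D3(BJ)/def2-SVP in the gas phase. The blind forecast of -12.0 kcal/mol for the reaction energy in electronic energy between the separate, relaxed molecules of the two sides at ωB97M-V/def2-TZVP//B3LYP-D3(BJ)/def2-SVP in the gas phase was 10.0 kcal/mol too low.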